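How high is the barrier to this step, and how far does the step run downhill? The drawing sets the start on the left and the end on the right: `[Pd:1]([C@@H:5]([CH2:6]c1c(cc2c(c1)n(cc(c2=O)-c1nc(N)sc1)CC)F)C(=O)OC)([Cl:2])<-[P:3](C(C)(C)C)(C(C)(C)C)C(C)(C)C>>[PdH:1]<-1([Cl:2])(<-[CH:5](=[CH:6]1c1c(F)cc2c(=O)c(cn(CC)c2c1)-c1csc(N)n1)C(OC)=O)<-[P:3](C(C)(C)C)(C(C)(C)C)C(C)(C)C`. The origin of energies and structures is a neural network potential named OrbMol v2. An arrow shows a ligand atom that lends electrons to the metal, and arrows from neighbouring carbons stand together for one side-on hold. The step is the loss of a beta hydrogen from a palladium alkyl to the metal. In the starting complex Pd1 carries tri-tert-butylphosphine and chloride. The third contact on the metal is the alkyl carbon C5, which carries a methyl ester group and is bonded to C6. Besides H6, C6 carries a fused ring system, a quinolone. Its ring nitrogen holds an ethyl group, a fluorine stands on the ring carbon beside the attachment point, and an aminothiazole ring sits on the carbon next to the ring ketone. As drawn, Pd1-H6 forms, and C6-H6 breaks; C6 joins Pd1 as part of the bound alkene. P3 and Cl2 stay on the metal throughout.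

What holds H6 before the step begins? At the start H6 and C6 are held by Pd1 in an agostic contact that is not drawn. Where do the ligands sit around the metal? On Pd1, C5 lies opposite P3 at the start and the former H6 opposite Cl2 at the end; forms with the ligands rearranged were not computed. How do the ester and the ring system stand across the new alkene? At the end the two groups on the bound alkene stand on opposite sides of the double bond.

The shape at the three points follows. C6-H6 runs from 1.22 Å before the step to 1.59 Å at the saddle point; Pd1-H6 passes from 1.55 Å in the transition structure to 1.50 Å after the step. Before the step Pd1-C6 is 2.26 Å, at the transition state 2.20 Å; Pd1-C5 measures 2.14 Å at the saddle, against 2.04 Å before the step and 2.30 Å after the step. Before the step C5-C6 is 1.48 Å, at the transition state 1.41 Å, after the step 1.37 Å. Before the step Pd1-P3 is 2.40 Å, at the transition state 2.35 Å, after the step 2.30 Å; Pd1-Cl2 is 2.38 Å at the saddle point, against 2.33 Å before the step and 2.44 Å after the step.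

OrbMol v2 aims to copy ωB97M-V/def2-TZVPD, and a small network trained at this level on similar steps corrected the electronic energies. Zero-point energy is left out of the electronic energies, and a hydrogen moves in this step. The scale is gas-phase electronic energy, from the starting minimum, where nothing else is named. The path passes through a saddle point 1.4 kcal/mol above the start in electronic energy, and the thermal treatment gives a free energy barrier of 1.1 kcal/mol at 298 K and one atmosphere (low modes treated after Grimme). The barrier rests on a single starting conformer. The end lies 5.4 kcal/mol below the start in electronic energy. Thermal terms come from the potential without the correction. The free energy of the step at 298 K comes to -4.6 kcal/mol. In one direction, forward or back, the barrier is near the error of the method.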